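`CC(C)(C)[NH2+:4][BH3-:8].C[N:1]=[CH2:9]`

Study notes, for later me. Groups first. N4 carries a tert-butyl group and H4, and it is bonded to B8, which carries H8 and two further hydrogens. N4 is drawn with a formal plus charge and B8 with a formal minus charge. In the other molecule, N1 carries a methyl group and is double-bonded to C9, a methylene end.

Written out, with labels on the reacting atoms: `CC(C)(C)[NH2+:4][BH3-:8].C[N:1]=[CH2:9]>>CC(C)(C)[NH:4][BH2:8].C[NH:1][CH3:9]`

The step drawn here, read from left to right, is a transfer of two hydrogens from an amine borane to an imine.

Reading across the arrow, two bonds form, H4-N1 and H8-C9, and two bonds break, H4-N4 and B8-H8. C9-N1 drops to a single bond, and C9 now has three hydrogens, so N1 ends up carrying two methyl groups and the former H4. Both molecules on the right are neutral as drawn, with the formal charges on N4 and B8 gone.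

The saddle point and the minima on both sides were optimised at B3LYP-D3(BJ)/def2-SVP. Every other level in these notes is a single point on those structures. Three things to pin down. How high is the barrier at the level that found the saddle point? What do the other levels give for this same saddle point? And how far does each of those numbers sit from the first one?

Convention before any energy: unless something else is named, barriers are counted from the separated molecules and given in electronic energy, in the gas phase, at B3LYP-D3(BJ)/def2-SVP. The geometry's own level gives a 4.6 kcal/mol barrier above the separated molecules, in electronic energy at B3LYP-D3(BJ)/def2-SVP in the gas phase.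

Now the single points. I start with the level whose name opens like the geometry's own, and there the calculation has a 14.0 kcal/mol barrier above the separated molecules, in electronic energy at B3LYP/6-31G(d)//B3LYP-D3(BJ)/def2-SVP in the gas phase. A different name comes next, with a 10.7 kcal/mol barrier above the separated molecules, in electronic energy at M06-2X/def2-TZVP//B3LYP-D3(BJ)/def2-SVP in the gas phase. The third single point on these structures yields a 9.8 kcal/mol barrier above the separated molecules, in electronic energy at ωB97X-D/6-311+G(d,p)//B3LYP-D3(BJ)/def2-SVP in the gas phase.

Now the reaction energies, with the levels in the same order. The geometry's own level has a -28.7 kcal/mol reaction energy between the separate, relaxed molecules of the two sides, in electronic energy at B3LYP-D3(BJ)/def2-SVP in the gas phase. The first single point gives a -28.3 kcal/mol reaction energy between the separate, relaxed molecules of the two sides, in electronic energy at B3LYP/6-31G(d)//B3LYP-D3(BJ)/def2-SVP in the gas phase. The second gives a -29.3 kcal/mol reaction energy between the separate, relaxed molecules of the two sides, in electronic energy at M06-2X/def2-TZVP//B3LYP-D3(BJ)/def2-SVP in the gas phase. The third gives a -29.6 kcal/mol reaction energy between the separate, relaxed molecules of the two sides, in electronic energy at ωB97X-D/6-311+G(d,p)//B3LYP-D3(BJ)/def2-SVP in the gas phase.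

Back to the barrier for the third question, with each single point set against the geometry's own level. Taking them in the same order, going from B3LYP-D3(BJ)/def2-SVP to B3LYP/6-31G(d)//B3LYP-D3(BJ)/def2-SVP, in electronic energy in the gas phase, raises the barrier, counted from the separated molecules, by 9.4 kcal/mol. Next, going from B3LYP-D3(BJ)/def2-SVP to M06-2X/def2-TZVP//B3LYP-D3(BJ)/def2-SVP, in electronic energy in the gas phase, raises the barrier, counted from the separated molecules, by 6.1 kcal/mol. And for the third single point, going from B3LYP-D3(BJ)/def2-SVP to ωB97X-D/6-311+G(d,p)//B3LYP-D3(BJ)/def2-SVP, in electronic energy in the gas phase, raises the barrier, counted from the separated molecules, by 5.2 kcal/mol.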